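`CC(C)[C@@H]1[C@@H](C)[C@H:9]2[C:8](=O)[O:7][C@@H:1]1[CH:2]=[CH:3]2>>O=[C:8]=[O:7].CC(C)[C@@H]1[C@@H](C)[CH:9]=[CH:3][CH:2]=[CH:1]1`

`COB(OC)[C@@H]1[C@@H](C)[C@H:9]2[C:8](=O)[O:7][C@@H:1]1[CH:2]=[CH:3]2>>O=[C:8]=[O:7].COB(OC)[C@@H]1[C@@H](C)[CH:9]=[CH:3][CH:2]=[CH:1]1`

Read from left to right, both reactions drawn here are of one class: each is a retro-Diels-Alder loss of carbon dioxide from the bicyclic adduct of a 2-pyrone and an alkene.

What stays the same in both reactions is the bicyclic skeleton and the set of bonds that change in it. In the isopropyl member and in the dimethoxyboryl member alike, two bridgehead carbons, C1 and C9, are joined by three bridges of two atoms each. One bridge is the ring ester unit: O7 sits on C1, and C8, which carries the carbonyl oxygen, sits on C9. The second bridge is C2 and C3, drawn with a double bond between them, with C2 on C1 and C3 on C9. The third is a pair of saturated, unlabelled carbons.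

In both reactions C9-C8 breaks and C1-O7 breaks. O7-C8 rises to a double bond as that unit leaves as carbon dioxide. In the remaining ring, C9-C3 rises to a double bond, C2-C1 rises to a double bond, and C3-C2 drops to a single bond.

The saturated bridge holds the one change. Its carbon bonded to C9 bears a methyl group in both members. Its carbon bonded to C1 bears the changed group: isopropyl in the isopropyl member, and in the dimethoxyboryl member a boron with two methoxy groups, attached through boron. The changed group therefore stands next to C1, one end of a bond that breaks.

Besides carbon dioxide, each reaction gives a six-membered carbon ring with two conjugated double bonds and two neighbouring saturated carbons, which carry the methyl group and the changed group.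

Which barrier is the lower is said only for gaps over 1.0 kcal/mol; a barrier means, for both members, the height above the reactant at its lowest located minimum; the geometries come from the gas phase for both media; the barriers are given in electronic energy, all of them at B3LYP-D3(BJ)/def2-SVP.

In the gas phase, the isopropyl member has a barrier of 31.8 kcal/mol and the dimethoxyboryl member one of 30.1 kcal/mol, a gap of 1.7 kcal/mol with the dimethoxyboryl member as the lower.

For the isopropyl member the barrier in a conductor-like polarizable continuum model of acetonitrile is 29.3 kcal/mol, for the dimethoxyboryl member it is 27.1 kcal/mol; the gap is 2.2 kcal/mol, and the lower barrier is the dimethoxyboryl member's.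

Set against the gas phase, the conductor-like model of acetonitrile moves the isopropyl member's barrier by -2.5 kcal/mol and the dimethoxyboryl member's by -3.0 kcal/mol; with its sign, as the dimethoxyboryl member's barrier less the isopropyl member's, the gap reads -1.7 kcal/mol and then -2.2 kcal/mol: a move of 0.5 kcal/mol.

Across 115 counted pairs of 117 reactions in this class, barriers move by 2.1 kcal/mol in the median, gaps by 0.3 kcal/mol, each taken without its sign; in eight of ten pairs the gap moves by 0.5 kcal/mol at most; 26 of the pairs have a gap that is called in the gas phase: in the conductor-like model of acetonitrile the order is kept in 23 of these, turned round in none and too close to call in 3; this pair is one of those counted.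

With a further pair of the class in view, the gap in the gas phase stands for the gap in the conductor-like model of acetonitrile, give or take 0.5 kcal/mol in eight cases of ten; a single barrier is another matter: its median move, 2.1 kcal/mol, is at least twice the gap's, 0.3 kcal/mol; none of these numbers says how accurate the continuum model is.

This pair's own move of the gap, 0.5 kcal/mol, lies within the 0.5 kcal/mol that covers eight cases of ten; the pair's order holds: the dimethoxyboryl member has the lower barrier in the gas phase and in the conductor-like model of acetonitrile.

How often such an estimate holds was counted on some computed cases of the class; for further cases it may hold less often.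

On the same geometries the more reliable ωB97M-V/def2-TZVP gives gas-phase barriers of 39.1 kcal/mol for the isopropyl member and 37.4 kcal/mol for the dimethoxyboryl member.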